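`C/[CH:10]=[CH:1]/Cl.C[C:7](=[O:3])[O:6][OH:8]>>C[C@H:10]1[C@H:1](Cl)[O:8]1.C[C:7]([OH:3])=[O:6]`

`C/[CH:10]=[CH:1]/C.C[C:7](=[O:3])[O:6][OH:8]>>C[C@@H:10]1[C@@H:1](C)[O:8]1.C[C:7]([OH:3])=[O:6]`

The two reactions shown share their class: either one, taken from left to right as drawn, is an epoxidation of an alkene by a peracid (the Prilezhaev reaction).

In the chloro member and the methyl member alike, peracetic acid stands on the left-hand side beside an alkene, and acetic acid stands on the right-hand side beside an epoxide, a three-membered ring of C10, C1 and O8. The right-hand side has three bonds that the left-hand side lacks: C10-O8, C1-O8 and H8-O3. Two bonds are gone: O8-H8 and O8-O6. C10-C1 drops to a single bond, C7-O3 drops to a single bond, and O6-C7 rises to a double bond. The chloro member carries a chlorine atom on C1, and the methyl member carries a methyl group there. On the left-hand side this group sits directly on an alkene carbon whose bonds change; on the right-hand side it sits on that same atom, C1, as a ring atom of the epoxide.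

Which member has the lower, that is the more negative, reaction energy is said only for differences above 1.0 kcal/mol; at neither level is a structure relaxed again: reactants and products stand as optimised at B3LYP-D3(BJ)/def2-SVP; either member's reaction energy is a difference between the separate, relaxed molecules of the two sides: right-hand side less left-hand side; neither the kind of energy nor the medium changes: each number is an electronic reaction energy in the gas phase.

At M06-2X/def2-TZVP the chloro member shows a reaction energy of -54.2 kcal/mol, the methyl member one of -55.3 kcal/mol: a difference of 1.1 kcal/mol, and the methyl member lies lower.

At ωB97M-V/def2-TZVP the reaction energy of the chloro member is -51.6 kcal/mol and that of the methyl member -52.1 kcal/mol, 0.5 kcal/mol from each other: no lower member is named.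

On paper, the methyl member's reaction forwards and the chloro member's backwards add up to an exchange, whose energy is the methyl member's reaction energy less the chloro member's.

Between M06-2X/def2-TZVP and ωB97M-V/def2-TZVP the shifts in reaction energy are +2.6 kcal/mol for the chloro member, +3.2 kcal/mol for the methyl member; with its sign, the difference is -1.1 kcal/mol before and -0.5 kcal/mol after the change, 0.6 kcal/mol apart.

Within the class (570 counted pairs from 412 reactions), a pair's difference changes by a median of 0.1 kcal/mol, against 3.1 kcal/mol for a reaction energy alone, both as sizes; in eight pairs out of ten the change is 0.4 kcal/mol or less; a lower member is named at M06-2X/def2-TZVP in 315 pairs; at ωB97M-V/def2-TZVP that member stays lower in 292, gives way in none, and the call is too close in 23; this pair was itself counted.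

For a pair of the class that was not counted, the difference at M06-2X/def2-TZVP serves as the estimate at ωB97M-V/def2-TZVP, to within 0.4 kcal/mol eight times out of ten; in 292 of the 315 ranked pairs the lower member stays the same; one reaction energy alone shifts by 3.1 kcal/mol in the median, at least double the 0.1 kcal/mol of a difference; the accuracy of either level is not what these counts test.

The rule, applied to this pair, misses by 0.6 kcal/mol, outside the 0.4 kcal/mol allowed; the methyl member lies lower at M06-2X/def2-TZVP, while at ωB97M-V/def2-TZVP no lower member can be named.

How often such an estimate holds was counted on some computed cases of the class; for further cases it may hold less often.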